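Bonds to make and break, read off `Clc1ccccc1[N:7]=[C:3]=[N:10]c1ccccc1Cl.[O:8]=[CH:9][OH:1]>>Clc1ccccc1[NH:7]/[C:3](=[N:10]/c1ccccc1Cl)[O:8][CH:9]=[O:1]`: N7-H1 and C3-O8 are new on the product side, and O1-H1 is gone. The step drawn here, read from left to right, is an addition of a carboxylic acid to a carbodiimide over a ring of six, giving the O-acylisourea.

Left side, two molecules. One is a symmetric diaryl carbodiimide: C3 is its central carbon, and the aryl group on N7 and the one on N10 are the same, a phenyl ring with a chlorine ortho to the nitrogen. The other is formic acid: O8 is its carbonyl oxygen, O1 is its hydroxyl oxygen holding H1, and the formyl carbon C9 bears a plain hydrogen, with no carbon group on it.

Right side, one molecule, the O-acylisourea. On the carbodiimide part, N7-C3 drops to a single bond, which leaves N7 as an amine-type nitrogen, and N10 is the imine nitrogen of the product. C3 now has three heteroatoms attached, N7, N10 and O8. On the acid part, O8-C9 drops to a single bond, turning O8 from carbonyl oxygen into the oxygen linking C3 and C9. C9-O1 rises to a double bond, which makes O1 the new carbonyl oxygen of the formyl group. Worth remembering when reading the labels: the oxygen bonded to C3 on the right, O8, and the oxygen that held H1 on the left, O1, are two different atoms of the acid.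

A reaction energy here is the product side's energy less the reactant side's, taken between the separate, relaxed molecules of the two sides; in this class two molecules become one; the level is B3LYP-D3(BJ)/def2-SVP in the gas phase, for geometries and harmonic frequencies too; each species counts as an ideal gas at 1 atm, 298.15 K; what is called the entropy term is minus the temperature times the change of entropy: plus where entropy is lost, minus where it is gained. For this step the calculation gives a reaction energy of -18.3 kcal/mol in electronic energy and of -3.6 kcal/mol in free energy: its correction is +14.7 kcal/mol. By itself the entropy term is +12.5 kcal/mol: of two molecules' translation and rotation only one molecule's is left in the product; the rest of the correction, +2.2 kcal/mol, is zero-point energy and thermal enthalpy. Across all classes, over 30,148 computed steps in which two molecules become one (none larger than 28 non-hydrogen atoms), the correction has a median of +18.1 kcal/mol, and four in five lie between +16.0 kcal/mol and +19.8 kcal/mol; for a similar step of a class not counted here the rule by the count of molecules says: add 18.1 kcal/mol to its electronic reaction energy; margin 2.1 kcal/mol. That margin comes from the classes counted, most of them cycloadditions, and does not hold for every class: many steps that join two molecules add only about 15 kcal/mol. Among 71 counted steps of this class the median correction is +15.3 kcal/mol; +14.6 kcal/mol to +16.4 kcal/mol holds four in five; this step's own correction lies inside that range. On a further step of the class the estimate of the reaction energy in free energy is its electronic reaction energy plus 15.3 kcal/mol, with a margin of 1.1 kcal/mol (how far that range reaches from its median: at least four in five of the counted steps stay within that margin); such a margin covers the correction alone and says nothing of how accurate either reaction energy is. Here the rule by the count of molecules yields -0.2 kcal/mol and the calculation -3.6 kcal/mol: a gap of 3.4 kcal/mol, outside that rule's margin of 2.1 kcal/mol. Worked with the class's median, -18.3 kcal/mol plus 15.3 kcal/mol comes to -3.0 kcal/mol, which lies 0.6 kcal/mol from the computed -3.6 kcal/mol, inside the class's margin of 1.1 kcal/mol; of the two the class's rule lands nearer.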